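In `c1ccc(-c2ccc[c:5]([N+:7]#[C-:3])c2)cc1>>c1ccc(-c2ccc[c:5]([C:3]#[N:7])c2)cc1`, C5-C3 forms and C5-N7 breaks: these are the two bonds to be made and broken.

The step drawn here, read from left to right, is a rearrangement of an isocyanide to a nitrile.

What is the reactant? It is a biphenyl: two six-membered carbon rings joined by a single bond between one ring carbon of each. One ring is a phenyl group with no other substituent. The other ring carries that phenyl group and, in the meta position to it, an isocyano group.

Where do the reacting atoms sit? C5 is the ring carbon that bears the isocyano group. It has two ring neighbours, each with a hydrogen, and one of these neighbours is also bonded to the carbon that bears the phenyl group. The third bond of C5 goes to N7, so nitrogen is the atom attached to the ring.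

What do N7 and C3 bear in the reactant? N7 is bonded to C5 and to C3, and it carries a formal positive charge. C3 is the terminal atom: it is bonded to N7 alone, by a triple bond, and it carries a formal negative charge.

Which parts of the molecule stay as drawn? The phenyl group, the ring hydrogens and the bond between the two rings are the same on both sides. The triple bond between C3 and N7 is also drawn on both sides. This two-atom unit changes the atom through which it is attached to the ring.

What is new in the product, `[N:7]#[C:3][c:5]1cccc(-c2ccccc2)c1`? C5 now bears C3 through the new bond, and N7 is the terminal atom. The formal charges are gone, and a cyano group stands in the meta position to the phenyl group.

B3LYP-D3(BJ)/def2-SVP for energies, geometries and harmonic frequencies alike, an ideal gas at 298.15 K and 1 atm; in this class one molecule passes through the saddle point, and barriers count from the reactant at its lowest located minimum. A Gibbs free energy of activation adds to the electronic barrier the changes in zero-point energy, thermal enthalpy and, times minus the temperature, entropy. 42.2 kcal/mol in electronic energy, 40.7 kcal/mol in free energy: a correction of -1.5 kcal/mol. 192 reactions of the class are counted: their median correction is -1.5 kcal/mol, and four of five run from -1.9 kcal/mol to -1.3 kcal/mol; here it lies inside that range. Taking 1.5 kcal/mol off the electronic barrier of each of these reactions gave the one in free energy to within 0.4 kcal/mol in at least four cases in five: the margin to keep. Here: 40.7 kcal/mol with the median correction, 40.7 kcal/mol by the calculation: 0.0 kcal/mol apart, inside the margin.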